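Read as drawn, the 4-fluorophenyl member is `Br/[CH:1]=[CH:9]/[CH:2]=[CH2:5].Fc1ccc(C[CH:3]=[O:8])cc1>>Fc1ccc(C[C@@H:3]2[CH2:5][CH:2]=[CH:9][C@H:1](Br)[O:8]2)cc1`, and the dimethylcarbamoyl member is `Br/[CH:1]=[CH:9]/[CH:2]=[CH2:5].CN(C)C(=O)C[CH:3]=[O:8]>>CN(C)C(=O)C[C@@H:3]1[CH2:5][CH:2]=[CH:9][C@H:1](Br)[O:8]1`. In both, bromine sits on C1 of the diene `[CH2:5]=[CH:2]/[CH:9]=[CH:1]/Br`, and C5 at its other end is an unsubstituted methylene end. C5-C3 forms and C1-O8 forms, closing a six-membered ring; C3-O8 drops to a single bond, C2-C9 rises to a double bond, and C5-C2 and C9-C1 drop to single bonds. The aldehydes `[O:8]=[CH:3]Cc1ccc(F)cc1` and `CN(C)C(=O)C[CH:3]=[O:8]` differ in one group. That group hangs on the methylene attached to C3: the 4-fluorophenyl group in one, the dimethylcarbamoyl group in the other. It stands on no atom that gains or loses a bond, one saturated carbon away from C3.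

The forecaster reasoned that such a group could act only through inductive and dipolar effects and through space. The forecaster expected the carbamoyl carbonyl to draw electron density from C3 and O8 more strongly than the fluorinated ring would. The forecaster judged that the aldehyde would then be a better acceptor for the end of the diene. It thought that the amide side chain would be accommodated in the endo arrangement with greater ease than the benzyl-type chain. The forecaster concluded that the dimethylcarbamoyl member would have the lower barrier by a definite margin.

The level is ωB97M-V/def2-TZVP//B3LYP-D3(BJ)/def2-SVP in the gas phase, the energies are given in electronic energy and a barrier is counted from the separated molecules, unless something else is named. The blind forecast that the dimethylcarbamoyl member would have the lower barrier does not hold: the barrier in electronic energy above the separated molecules at ωB97M-V/def2-TZVP//B3LYP-D3(BJ)/def2-SVP in the gas phase for the 4-fluorophenyl member, 22.8 kcal/mol, is lower than that for the dimethylcarbamoyl member, 23.9 kcal/mol. On the size of the gap, the blind forecast of 1.5 kcal/mol for the gap by which the dimethylcarbamoyl member would lie below the other, both barriers taken in electronic energy above the separated molecules at ωB97M-V/def2-TZVP//B3LYP-D3(BJ)/def2-SVP in the gas phase, came out 2.6 kcal/mol too large. Across the pair, the barrier in electronic energy above the separated molecules at ωB97M-V/def2-TZVP//B3LYP-D3(BJ)/def2-SVP in the gas phase of the 4-fluorophenyl member lies 1.1 kcal/mol below that of the dimethylcarbamoyl member.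

Now the transition states. By bond order is meant the Wiberg bond order in the IAO basis, by charge the IAO charge, at B3LYP-D3(BJ)/def2-SVP. The group's methylene stands on C3. The bonds to ask about are C5-C3, at that carbon, and then C1-O8, at the other end of the new ring. At the transition state of the 4-fluorophenyl member, C1-O8 is less advanced than C5-C3, and at the transition state of the dimethylcarbamoyl member, C5-C3 is further along than C1-O8. The two members are about the same in the share of its change in bond order that C5-C3 has made, the share of its change in bond order that C1-O8 has made, the charge on C5, the charge on C1, the charge on C3 and the charge on O8, all at the transition state. On the position along the path, the transition state is early in both members.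

The step ends at the dihydropyrans `Fc1ccc(C[C@@H]2CC=C[C@H](Br)O2)cc1` and `CN(C)C(=O)C[C@@H]1CC=C[C@H](Br)O1`, and the reaction energy in electronic energy between the separate, relaxed molecules of the two sides at ωB97M-V/def2-TZVP//B3LYP-D3(BJ)/def2-SVP in the gas phase for the 4-fluorophenyl member, -31.7 kcal/mol, is higher than that for the dimethylcarbamoyl member, -33.5 kcal/mol. For the barrier, a second reading comes from the method of the geometries, where the barrier in electronic energy above the separated molecules at B3LYP-D3(BJ)/def2-SVP in the gas phase for the dimethylcarbamoyl member, 18.8 kcal/mol, is higher than that for the 4-fluorophenyl member, 16.1 kcal/mol.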